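How high is the barrier to losing carbon dioxide from `O=[C:8]1[CH2:7][C:9](c2ccc(Br)cc2)=[CH:3][CH2:4][O:1]1`, and which quantity does "the barrier" name?

The six-membered ring consists of C8, C7, C9, C3, C4 and O1. C8 bears the carbonyl oxygen and is bonded to the ring oxygen O1 and to the methylene C7. C9 bears the bromophenyl group and is double-bonded to C3, and C4 is a methylene joined to O1. On the way to `O=[C:8]=[O:1]` and `[CH2:4]=[CH:3][C:9](=[CH2:7])c1ccc(Br)cc1`, C7-C8 and C4-O1 break. C7-C9, C3-C4 and O1-C8 each rise to a double bond, and C9-C3 drops to a single bond.

The forecaster reasoned that two strong single bonds would have to break before the compensating pi bonds were complete. The forecaster judged carbon dioxide a reluctant partner of cycloaddition in both directions. For the reaction energy, the forecaster reasoned that the two lost single bonds would be nearly balanced by the new carbon-oxygen and carbon-carbon pi bonds and by the conjugation of the diene with the aryl ring. It expected the electronic energy to come out uphill.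

Energies are given in electronic energy at ωB97M-V/def2-TZVP//B3LYP-D3(BJ)/def2-SVP in the gas phase, unless something else is named, and a barrier is counted from the reactant at its lowest located minimum. The calculation gives a 42.2 kcal/mol barrier in electronic energy above the reactant at its lowest located minimum at ωB97M-V/def2-TZVP//B3LYP-D3(BJ)/def2-SVP in the gas phase for this saddle point. The blind forecast of 37.0 kcal/mol for the barrier in electronic energy above the reactant at its lowest located minimum at ωB97M-V/def2-TZVP//B3LYP-D3(BJ)/def2-SVP in the gas phase lies 5.2 kcal/mol under the calculated value. Across the whole step, the computed result is a 2.5 kcal/mol reaction energy in electronic energy between the separate, relaxed molecules of the two sides at ωB97M-V/def2-TZVP//B3LYP-D3(BJ)/def2-SVP in the gas phase. The blind forecast of 6.0 kcal/mol for the reaction energy in electronic energy between the separate, relaxed molecules of the two sides at ωB97M-V/def2-TZVP//B3LYP-D3(BJ)/def2-SVP in the gas phase lies 3.5 kcal/mol over the calculated value.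

The barrier quoted so far is one number among several for one saddle point. With zero-point energy included, the saddle point comes out at a 40.0 kcal/mol barrier in electronic energy with zero-point energy above the reactant at its lowest located minimum at ωB97M-V/def2-TZVP//B3LYP-D3(BJ)/def2-SVP in the gas phase. Put as a shift, going from electronic energy to electronic energy with zero-point energy at B3LYP-D3(BJ)/def2-SVP in the gas phase lowers the barrier, counted from the reactant at its lowest located minimum, by 2.2 kcal/mol.

The enthalpy of activation is the enthalpy difference between the saddle point and the reactant: the electronic energy difference plus the zero-point and thermal corrections of each.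

Here that quantity is a 40.0 kcal/mol barrier in enthalpy above the reactant at its lowest located minimum at ωB97M-V/def2-TZVP//B3LYP-D3(BJ)/def2-SVP in the gas phase. Free energy with all modes treated as harmonic gives a 40.4 kcal/mol barrier in free energy (harmonic, 1 atm) above the reactant at its lowest located minimum at ωB97M-V/def2-TZVP//B3LYP-D3(BJ)/def2-SVP in the gas phase. With the low modes treated after Grimme, the free energy gives a 40.2 kcal/mol barrier in free energy (low modes after Grimme, 1 atm) above the reactant at its lowest located minimum at ωB97M-V/def2-TZVP//B3LYP-D3(BJ)/def2-SVP in the gas phase. Going from electronic energy to free energy (low modes after Grimme, 1 atm) at B3LYP-D3(BJ)/def2-SVP in the gas phase lowers the barrier, counted from the reactant at its lowest located minimum, by 2.0 kcal/mol. The standard state is the remaining choice: the harmonic free energy on the molar scale is a 40.4 kcal/mol barrier in free energy (harmonic, 1 M) above the reactant at its lowest located minimum at ωB97M-V/def2-TZVP//B3LYP-D3(BJ)/def2-SVP in the gas phase, and with the low modes after Grimme it is a 40.2 kcal/mol barrier in free energy (low modes after Grimme, 1 M) above the reactant at its lowest located minimum at ωB97M-V/def2-TZVP//B3LYP-D3(BJ)/def2-SVP in the gas phase.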